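In `Cl[C:2]1=[CH:6][CH:5]=[CH:9]CC1`, C2 carries a chlorine atom and stands next to a ring methylene group, while C9, at the other end of the conjugated pair of double bonds, carries a hydrogen and stands next to the other ring methylene group. In `CN(C)C(=O)[C:1]#[CH:4]`, C1 carries the dimethylamide group and C4 carries a hydrogen. The two molecules meet as `Cl[C:2]1=[CH:6][CH:5]=[CH:9]CC1.CN(C)C(=O)[C:1]#[CH:4]>>CN(C)C(=O)[C:1]1=[CH:4][C@:2]2(Cl)CC[C@H:9]1[CH:5]=[CH:6]2`.

As drawn, from left to right, this step is a Diels-Alder reaction with an alkyne as the dienophile. Turning an acyl group about its bond to the alkyne carbon can give more than one saddle point, and only one of them is given here, so its barrier is not shown to be the lowest; a check of eight reactions of amide, aldehyde, trifluoromethyl ketone and diester alkynes (b3lyp-d3bj with def2-svp, up to five starts each) found two to four, the two lowest about the same in height on six, close on two.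

Read from the drawing, C2-C4 forms and C9-C1 forms. C2-C6 and C5-C9 each drop to a single bond, C6-C5 rises to a double bond, and the triple bond C4-C1 remains as a double bond. The reacting atoms form a ring of six atoms at the transition state. The chlorine-bearing carbon C2 becomes a bridgehead of the bicyclic product.

From the structures, one would expect the ring to hold the diene in its s-cis form, so no conformational cost should be paid. The forecaster reasoned that an amide withdraws less strongly than an ester or a ketone, since the nitrogen lone pair would push back into the carbonyl. It judged that the alkyne should be polarised only weakly. The forecaster argued that the amide-bearing carbon on the terminus remote from chlorine would be an orientation that the chlorine lone pair favours less. This path was expected to be slightly less favourable than its regioisomer. The quaternary chlorinated bridgehead was expected to add a small further cost. For the overall change, the forecaster reasoned that two new carbon-carbon single bonds replace two pi bonds, one of them the weak pi bond of the alkyne. The step was expected to run strongly downhill. Conjugation of the new double bond with the amide should help the product, while its eclipsed bridges should take some of that back.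

Here the level is ωB97M-V/def2-TZVP//B3LYP-D3(BJ)/def2-SVP in the gas phase, energies are told in electronic energy and a barrier is measured from the separated molecules, save where something else is named. The calculation gives a barrier of 17.3 kcal/mol in electronic energy above the separated molecules at ωB97M-V/def2-TZVP//B3LYP-D3(BJ)/def2-SVP in the gas phase. The blind forecast of 24.0 kcal/mol for the barrier in electronic energy above the separated molecules at ωB97M-V/def2-TZVP//B3LYP-D3(BJ)/def2-SVP in the gas phase lies 6.7 kcal/mol over the calculated value.

The kinds of energy can now be taken in turn. Zero-point energy brings a barrier of 18.3 kcal/mol in electronic energy with zero-point energy above the separated molecules at ωB97M-V/def2-TZVP//B3LYP-D3(BJ)/def2-SVP in the gas phase. Enthalpy comes next, with a barrier of 17.9 kcal/mol in enthalpy above the separated molecules at ωB97M-V/def2-TZVP//B3LYP-D3(BJ)/def2-SVP in the gas phase. The step to free energy gives a barrier of 31.4 kcal/mol in free energy (harmonic, 1 atm) above the separated molecules at ωB97M-V/def2-TZVP//B3LYP-D3(BJ)/def2-SVP in the gas phase. The treatment of low modes after Grimme gives each vibration an entropy between that of a harmonic oscillator and that of a free rotor, closer to the rotor the softer the vibration, and it keeps zero-point energy and enthalpy harmonic. That treatment yields a barrier of 32.4 kcal/mol in free energy (low modes after Grimme, 1 atm) above the separated molecules at ωB97M-V/def2-TZVP//B3LYP-D3(BJ)/def2-SVP in the gas phase. A change of standard state brings a barrier of 29.5 kcal/mol in free energy (harmonic, 1 M) above the separated molecules at ωB97M-V/def2-TZVP//B3LYP-D3(BJ)/def2-SVP in the gas phase. With the Grimme treatment, the same change brings a barrier of 30.5 kcal/mol in free energy (low modes after Grimme, 1 M) above the separated molecules at ωB97M-V/def2-TZVP//B3LYP-D3(BJ)/def2-SVP in the gas phase.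

The complex of the two partners is the other starting point. From there the climb comes out as a barrier of 24.5 kcal/mol in electronic energy above the complex of the two partners at ωB97M-V/def2-TZVP//B3LYP-D3(BJ)/def2-SVP in the gas phase. The same start has a barrier of 27.2 kcal/mol in free energy (harmonic, 1 atm) above the complex of the two partners at ωB97M-V/def2-TZVP//B3LYP-D3(BJ)/def2-SVP in the gas phase. The Grimme treatment brings a barrier of 26.2 kcal/mol in free energy (low modes after Grimme, 1 atm) above the complex of the two partners at ωB97M-V/def2-TZVP//B3LYP-D3(BJ)/def2-SVP in the gas phase. How far apart do the two starting points lie? Counted from the complex of the two partners the barrier in electronic energy at B3LYP-D3(BJ)/def2-SVP in the gas phase is 10.0 kcal/mol higher than counted from the separated molecules. One caution: in a basis of this size each partner borrows the other's basis functions once the two are close, which lowers the complex and the transition state by a few kcal/mol against the separated molecules (basis-set superposition).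

The step leads to `CN(C)C(=O)C1=C[C@@]2(Cl)C=C[C@@H]1CC2`. The two sides show a -53.3 kcal/mol reaction energy in electronic energy between the separate, relaxed molecules of the two sides at ωB97M-V/def2-TZVP//B3LYP-D3(BJ)/def2-SVP in the gas phase. The blind forecast of -44.0 kcal/mol for the reaction energy in electronic energy between the separate, relaxed molecules of the two sides at ωB97M-V/def2-TZVP//B3LYP-D3(BJ)/def2-SVP in the gas phase lies 9.3 kcal/mol over the calculated value. The path has a -46.2 kcal/mol reaction energy in electronic energy between the minima at the two ends of the path at ωB97M-V/def2-TZVP//B3LYP-D3(BJ)/def2-SVP in the gas phase. It also shows a -43.1 kcal/mol reaction energy in electronic energy between the minima at the two ends of the path at B3LYP-D3(BJ)/def2-SVP in the gas phase.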